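Reading `c1ccc(-[c:2]2[cH:5][cH:6]o[cH:9]2)cc1.FC[CH:7]=[O:3]>>FC[C@@H:7]1[C@@H:6]2O[C@@H:9]([C:2](c3ccccc3)=[CH:5]2)[O:3]1`, the bonds to make are C6-C7 and C9-O3. C6 and C9 are the two ring carbons beside the ring oxygen of `c1ccc(-[c:2]2[cH:5][cH:6]o[cH:9]2)cc1`, and the phenyl group stands on C2. C7 and O3 are the carbon and oxygen of the aldehyde group of `[O:3]=[CH:7]CF`. No bond breaks outright, but the drawing demands a reshuffle: C7-O3 drops to a single bond, C6-C5 and C2-C9 each drop to a single bond, and C5-C2 rises to a double bond. The product is a bridged structure with its new double bond between C5 and C2. As drawn, from left to right, this step is a hetero-Diels-Alder reaction of a diene with a heterodienophile.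

The saddle point and the minima on both sides were optimised at B3LYP-D3(BJ)/def2-SVP, and every other level here is a single point on those geometries. At the saddle point the reacting atoms form a ring of six atoms, and the shape is exo. As someone who plans reactions, I have two questions. How high is this barrier? And how much does the figure depend on the level that a paper happens to quote?

What follows is electronic energy at B3LYP-D3(BJ)/def2-SVP in the gas phase, with each barrier counted from the separated molecules, wherever nothing else is named. On that footing, the step faces a 17.5 kcal/mol barrier in electronic energy above the separated molecules at B3LYP-D3(BJ)/def2-SVP in the gas phase. Moving on to the other levels, the next one gives a 22.2 kcal/mol barrier in electronic energy above the separated molecules at B3LYP/6-31G(d)//B3LYP-D3(BJ)/def2-SVP in the gas phase. Then comes a 16.6 kcal/mol barrier in electronic energy above the separated molecules at M06-2X/6-31G(d)//B3LYP-D3(BJ)/def2-SVP in the gas phase. The calculation continues with a 13.8 kcal/mol barrier in electronic energy above the separated molecules at PBE0-D3(BJ)/def2-SVP//B3LYP-D3(BJ)/def2-SVP in the gas phase. Next stands a 16.8 kcal/mol barrier in electronic energy above the separated molecules at PBE0-D3(BJ)/def2-TZVP//B3LYP-D3(BJ)/def2-SVP in the gas phase. The last level brings a 22.5 kcal/mol barrier in electronic energy above the separated molecules at ωB97X-D/def2-TZVP//B3LYP-D3(BJ)/def2-SVP in the gas phase.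

What about the balance between the two sides of the equation? For the level of the geometry, the step has a reaction energy of -0.7 kcal/mol in electronic energy between the separate, relaxed molecules of the two sides at B3LYP-D3(BJ)/def2-SVP in the gas phase. The next level gives a reaction energy of 3.1 kcal/mol in electronic energy between the separate, relaxed molecules of the two sides at B3LYP/6-31G(d)//B3LYP-D3(BJ)/def2-SVP in the gas phase. Then comes a reaction energy of -7.9 kcal/mol in electronic energy between the separate, relaxed molecules of the two sides at M06-2X/6-31G(d)//B3LYP-D3(BJ)/def2-SVP in the gas phase. The calculation continues with a reaction energy of -8.4 kcal/mol in electronic energy between the separate, relaxed molecules of the two sides at PBE0-D3(BJ)/def2-SVP//B3LYP-D3(BJ)/def2-SVP in the gas phase. Next stands a reaction energy of -5.2 kcal/mol in electronic energy between the separate, relaxed molecules of the two sides at PBE0-D3(BJ)/def2-TZVP//B3LYP-D3(BJ)/def2-SVP in the gas phase. The last level brings a reaction energy of -0.4 kcal/mol in electronic energy between the separate, relaxed molecules of the two sides at ωB97X-D/def2-TZVP//B3LYP-D3(BJ)/def2-SVP in the gas phase.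

Now back to the barriers, each one set beside the level of the geometry, in the order used above. Set against B3LYP-D3(BJ)/def2-SVP, B3LYP/6-31G(d)//B3LYP-D3(BJ)/def2-SVP raises the barrier, counted from the separated molecules, by 4.7 kcal/mol; both barriers are in electronic energy in the gas phase. Next, set against B3LYP-D3(BJ)/def2-SVP, M06-2X/6-31G(d)//B3LYP-D3(BJ)/def2-SVP moves the barrier, counted from the separated molecules, by 0.9 kcal/mol: the two values count as about the same; both barriers are in electronic energy in the gas phase. Then, set against B3LYP-D3(BJ)/def2-SVP, PBE0-D3(BJ)/def2-SVP//B3LYP-D3(BJ)/def2-SVP lowers the barrier, counted from the separated molecules, by 3.7 kcal/mol; both barriers are in electronic energy in the gas phase. After that, set against B3LYP-D3(BJ)/def2-SVP, PBE0-D3(BJ)/def2-TZVP//B3LYP-D3(BJ)/def2-SVP moves the barrier, counted from the separated molecules, by 0.7 kcal/mol: the two values count as about the same; both barriers are in electronic energy in the gas phase. Finally, set against B3LYP-D3(BJ)/def2-SVP, ωB97X-D/def2-TZVP//B3LYP-D3(BJ)/def2-SVP raises the barrier, counted from the separated molecules, by 5.0 kcal/mol; both barriers are in electronic energy in the gas phase.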